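`CS[C:1]([O:4][CH2:6][C:9](c1ccncc1)=[CH2:3])=[S:2]`

Notes on this step, reading the drawing: C1 carries a methylthio group, a double bond to S2 and a single bond to O4. O4 is joined to C6, C6 is joined to C9, and C9 carries a pyridyl ring and a double bond to the methylene carbon C3.

The step as drawn: `CS[C:1]([O:4][CH2:6][C:9](c1ccncc1)=[CH2:3])=[S:2]>>CS[C:1](=[O:4])[S:2][CH2:3][C:9](c1ccncc1)=[CH2:6]`.

As drawn, from left to right, this step is a concerted [3,3] rearrangement of an O-allylic thiono compound to the S-allylic thiolo compound.

S2-C3 forms and O4-C6 breaks. C1-O4 rises to a double bond and S2-C1 drops to a single bond. C6-C9 rises to a double bond and C9-C3 drops to a single bond. At the saddle point S2, C1, O4, C6, C9 and C3 form a ring of six atoms, lying roughly as in the boat form of cyclohexane.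

The forecaster reasoned that a boat would suffer eclipsing across the forming and breaking bonds, and that it would sit above a chair path. It expected the methylthio group to stabilise the partial positive charge arriving on C1. It mistakenly held that the pyridyl ring should delocalise the charge developing on the allyl fragment, but an allyl unit carries its charge on the end carbons, and the ring sits on the middle one, C9. Soft sulfur should bond to C3 at long distance, which would also help the barrier.

For the energy of the step, the forecaster reasoned that the new carbonyl would be far stronger than the old thiocarbonyl. It judged that this gain would outweigh the loss of the carbon-oxygen single bond, and it expected a downhill step. Conjugation of the alkene with the pyridyl ring should survive at both ends, so it would leave the balance alone.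

Now the numbers. From here on, energies are given in electronic energy at ωB97M-V/def2-TZVP//B3LYP-D3(BJ)/def2-SVP in the gas phase, unless something else is named, and a barrier is counted from the reactant at its lowest located minimum.

The calculation puts the step at a 29.7 kcal/mol barrier in electronic energy above the reactant at its lowest located minimum at ωB97M-V/def2-TZVP//B3LYP-D3(BJ)/def2-SVP in the gas phase.

The blind forecast of 30.0 kcal/mol for the barrier in electronic energy above the reactant at its lowest located minimum at ωB97M-V/def2-TZVP//B3LYP-D3(BJ)/def2-SVP in the gas phase lies 0.3 kcal/mol over the calculated value and counts as a hit.

Next, the same structures under other methods: keeping the structures of the saddle point and of the minima on both sides as B3LYP-D3(BJ)/def2-SVP gave them, the barrier in electronic energy above the reactant at its lowest located minimum in the gas phase is 24.5 kcal/mol at B3LYP-D3(BJ)/def2-SVP, 26.2 kcal/mol at B3LYP/6-31G(d), 29.6 kcal/mol at M06-2X/6-311+G(d,p), 26.9 kcal/mol at PBE0-D3(BJ)/def2-SVP and 29.7 kcal/mol at ωB97M-V/def2-TZVP.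

Set against the level that made the geometries, in electronic energy in the gas phase, the change from B3LYP-D3(BJ)/def2-SVP to B3LYP/6-31G(d)//B3LYP-D3(BJ)/def2-SVP raises the barrier, counted from the reactant at its lowest located minimum, by 1.7 kcal/mol.

Then, in electronic energy in the gas phase, the change from B3LYP-D3(BJ)/def2-SVP to M06-2X/6-311+G(d,p)//B3LYP-D3(BJ)/def2-SVP raises the barrier, counted from the reactant at its lowest located minimum, by 5.1 kcal/mol.

And in electronic energy in the gas phase, the change from B3LYP-D3(BJ)/def2-SVP to PBE0-D3(BJ)/def2-SVP//B3LYP-D3(BJ)/def2-SVP raises the barrier, counted from the reactant at its lowest located minimum, by 2.4 kcal/mol.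

Continuum solvent comes last. Going from the gas phase to a conductor-like polarizable continuum model of acetonitrile at B3LYP-D3(BJ)/def2-SVP, in electronic energy, lowers the barrier, counted from the reactant at its lowest located minimum, by 1.2 kcal/mol.

The second model of that solvent adds one more entry: going from the gas phase to the SMD (solvation model based on density) continuum model of acetonitrile at B3LYP-D3(BJ)/def2-SVP, in electronic energy, lowers the barrier, counted from the reactant at its lowest located minimum, by 1.5 kcal/mol.

The other solvent comes next: going from the gas phase to a conductor-like polarizable continuum model of toluene at B3LYP-D3(BJ)/def2-SVP, in electronic energy, moves the barrier, counted from the reactant at its lowest located minimum, by 0.6 kcal/mol, which counts as about the same.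

Its second model closes the list: going from the gas phase to the SMD (solvation model based on density) continuum model of toluene at B3LYP-D3(BJ)/def2-SVP, in electronic energy, moves the barrier, counted from the reactant at its lowest located minimum, by 0.7 kcal/mol, which counts as about the same.

Where does the step lead?

The path ends with a reaction energy in electronic energy between the minima at the two ends of the path at ωB97M-V/def2-TZVP//B3LYP-D3(BJ)/def2-SVP in the gas phase that comes to -12.3 kcal/mol.

The step also has a reaction energy in electronic energy between the minima at the two ends of the path at B3LYP-D3(BJ)/def2-SVP in the gas phase that comes to -10.7 kcal/mol.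

The two sides have a reaction energy in electronic energy between the separate, relaxed molecules of the two sides at ωB97M-V/def2-TZVP//B3LYP-D3(BJ)/def2-SVP in the gas phase that comes to -13.7 kcal/mol.

The blind forecast of -14.0 kcal/mol for the reaction energy in electronic energy between the separate, relaxed molecules of the two sides at ωB97M-V/def2-TZVP//B3LYP-D3(BJ)/def2-SVP in the gas phase lies 0.3 kcal/mol under the calculated value and counts as a hit.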